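`C/[C:5]([O:1][CH:2]=O)=[CH:7]\N`

C2-C7 forms and C2-O1 breaks in this step: `C/[C:5]([O:1][CH:2]=O)=[CH:7]\N>>C[C:5](=[O:1])[CH:7](N)[CH:2]=O`. Sorted by what happens to the bonds, this step stands with steps that start from one molecule, from a public data set, recomputed alike, in which likewise a carbon-carbon bond forms, a carbon-oxygen bond breaks, a carbon-oxygen single bond becomes a double bond and a carbon-carbon double bond becomes a single bond. Membership goes by the changing bonds and by which of them share an atom, not by what else the molecule bears; the largest member has 10 non-hydrogen atoms.

The starting material is an enol formate. O1 links the formyl carbon C2, which carries one hydrogen and a double-bonded oxygen, to the alkene carbon C5. C5 also holds a methyl group and is double-bonded to C7. C7, the other alkene carbon, carries one hydrogen and an amino group, and the same alkene is therefore also an enamine. The double bond is drawn with the amino group and the methyl group on the same side. Seven non-hydrogen atoms make up the molecule, no ring is drawn on either side, and neither side bears a formal charge. The formyl group moves from O1 to C7. C5-O1 rises to a double bond, and C5-C7 drops to a single bond. At the saddle point the reacting atoms O1, C2, C7 and C5 form a ring of four atoms. The product has a new ketone at C5, with O1 as its oxygen, and a new aldehyde at C2. C7 is now a saturated carbon that bears the amino group, one hydrogen and both carbonyl carbons.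

The geometries come from B3LYP-D3(BJ)/def2-SVP; the barriers, electronic energies in the gas phase, count from the minimum at the reactant end of the path. At B3LYP/def2-SVP this step's barrier is 51.4 kcal/mol, at B3LYP-D3(BJ)/def2-SVP 50.9 kcal/mol: a move by -0.5 kcal/mol. Over 82 steps of the class, computed alike, that change has a median of -0.6 kcal/mol; its middle eight tenths run from -1.8 kcal/mol to -0.1 kcal/mol: this step lies inside that span. Here the allowance outweighs the class's median move, -0.6 kcal/mol; the barrier at B3LYP-D3(BJ)/def2-SVP of a next step computed alike is estimated by its barrier at B3LYP/def2-SVP with the class's median added, give or take 1.2 kcal/mol: the sum lay that near in eight of ten or more of the steps counted. Left as it stands, this step's 51.4 kcal/mol at B3LYP/def2-SVP lies 0.5 kcal/mol from its barrier at B3LYP-D3(BJ)/def2-SVP; the class's median added gives a sum of 50.8 kcal/mol, 0.1 kcal/mol away: within the allowance. This step is itself among the 82 steps counted.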